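Start with the ring in which the bonds change, and read it off this reaction: `C=C[C:9]#[N+:8][O-:4].O=[N+]([O-])/[CH:7]=[CH:3]/C1CC1>>C=C[C:9]1=[N:8][O:4][C@H:7]([N+](=O)[O-])[C@H:3]1C1CC1`. At the saddle point, the reacting atoms C9, N8, O4, C7 and C3 form a ring of five atoms. As drawn, from left to right, this step is a 1,3-dipolar cycloaddition of a nitrile oxide to an alkene.

Which of those atoms belong to which molecule? C9, N8 and O4 make up the chain of the nitrile oxide. C9 carries a vinyl group and a triple bond to N8. N8 carries a formal positive charge and a bond to O4, and O4 carries a formal negative charge. C7 and C3 belong to the second molecule, a nitroalkene, where a double bond drawn trans joins them. What sits on these two carbons? C7 carries a nitro group and a hydrogen, and C3 carries a cyclopropyl group and a hydrogen.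

Now the bonds. Which ones form? There are two: C9-C3 joins the nitrile carbon to the carbon with the cyclopropyl group, and O4-C7 joins the oxygen to the carbon with the nitro group. And the bonds already there? C3-C7 drops to a single bond. C9-N8, a triple bond as drawn in the nitrile oxide, is a double bond in the product.

What is new in the product? It is the ring closed by C9-C3 and O4-C7, with O4 still bonded to N8. N8 and O4 carry no formal charge there. C9 still bears the vinyl group, C7 bears the nitro group and a hydrogen beside O4, and C3 bears the cyclopropyl group and a hydrogen beside C9. C7 and C3 are drawn as stereocentres.

B3LYP-D3(BJ)/def2-SVP for energies, geometries and harmonic frequencies alike, ideal gases at 298.15 K and 1 atm each; in this class two molecules meet at the saddle point, and barriers count from the separated molecules. A Gibbs free energy of activation adds to the electronic barrier the changes in zero-point energy, thermal enthalpy and, times minus the temperature, entropy. 11.2 kcal/mol in electronic energy, 24.5 kcal/mol in free energy: a correction of +13.3 kcal/mol. By itself the entropy term is +13.0 kcal/mol: two molecules that moved freely are one unit at the saddle point, and that motion is now vibration. In the 1,460 reactions counted for this class the median correction is +13.2 kcal/mol, four in five from +11.6 kcal/mol to +14.5 kcal/mol; here it lies inside that range. What to try on a further reaction of the class: add 13.2 kcal/mol, allow a margin of 1.6 kcal/mol; at least four cases in five stayed inside that. Here: 11.2 kcal/mol plus 13.2 kcal/mol makes 24.4 kcal/mol, against 24.5 kcal/mol computed: 0.1 kcal/mol apart, inside the margin.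

How often such an estimate holds was counted on some computed cases of the class; for further cases it may hold less often.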